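Student: Which oxygen ends up on the selenium here, and how does it get there?

Tutor: Does that oxygen reach selenium while its hydrogen is still attached? Start from the reaction as drawn: `C[Se:7]c1cc(F)cc(F)c1.C[C:1](=[O:4])[O:8][OH:3]>>C[Se@@:7](c1cc(F)cc(F)c1)=[O:3].C[C:1]([OH:4])=[O:8]`. As drawn, from left to right, this step is an oxidation of a selenide to the selenoxide by a peracid. Partner A is `C[Se:7]c1cc(F)cc(F)c1`, which bears Se7, and partner B is `C[C:1](=[O:4])[O:8][OH:3]`, which bears C1, H3, O3, O4 and O8.

In partner B, C1 carries a methyl group, a double bond to O4 and a single bond to O8, and O8 is joined to O3, which bears H3. In partner A, Se7 bears a methyl group and a six-membered ring with two fluorine atoms. On the product side, O3 stands on Se7 and the former H3 stands on O4. So two bonds form, Se7-O3 and H3-O4, and two break, O3-H3 and O3-O8. In the same step, O8-C1 rises to a double bond and C1-O4 drops to a single bond. Do all these bonds move at one pace?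

By bond order is meant the Wiberg bond order in the IAO basis, by charge the IAO charge, at B3LYP-D3(BJ)/def2-SVP. The saddle point has Se7-O3 at 2.27 Å and H3-O4 at 1.69 Å and O3-H3 at 1.00 Å and O3-O8 at 1.80 Å at the transition state. The path opens with O3-H3 measuring 0.99 Å at the reactant end of the path, and O3-H3 at the transition state, 1.00 Å, is shorter than H3-O4, 1.69 Å. How far has each bond come by this point? Se7-O3 stands at 37% of its change in bond order at the transition state, and O3-O8 stands at 45% of its change in bond order. O3-H3 stands at 8% of its change in bond order, and H3-O4 stands at 10% of its change in bond order. Along the path H3-O4 and O3-H3 change together, and along the path O3-H3 lags behind O3-O8. In the calculation, the saddle point is early, and along the path the bonds change in one stage.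

Which way do electrons run between the partners? The gap from the HOMO of partner B to the LUMO of partner A at B3LYP-D3(BJ)/def2-SVP, 7.1 eV, is larger than the gap from the HOMO of partner A to the LUMO of partner B at B3LYP-D3(BJ)/def2-SVP, 5.6 eV. Along the path we find 0.22 e on Se7 at the reactant end of the path, then 0.49 e on Se7 at the transition state.

Now the energies: read every energy as free energy (low modes after Grimme, 1 M) at ωB97X-D/def2-TZVP on geometries from B3LYP-D3(BJ)/def2-SVP in the gas phase unless the sentence names something else, and every barrier as measured from the complex of the two partners. What does it cost to bend each partner into shape? The 1.8 kcal/mol of electronic energy to distort partner A, the 22.6 kcal/mol of electronic energy to distort partner B and the electronic interaction energy of -20.8 kcal/mol between them add up to the barrier of 3.6 kcal/mol in electronic energy above the separated molecules at B3LYP-D3(BJ)/def2-SVP in the gas phase.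

How high is the step itself? The calculation puts it at a 19.2 kcal/mol barrier at ωB97X-D/def2-TZVP//B3LYP-D3(BJ)/def2-SVP in the gas phase, in free energy (low modes after Grimme, 1 M), above the complex of the two partners. The path ends with a -40.2 kcal/mol reaction energy at ωB97X-D/def2-TZVP//B3LYP-D3(BJ)/def2-SVP in the gas phase, in free energy (low modes after Grimme, 1 M), between the minima at the two ends of the path.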